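Note to self on this step. The forecaster had the structures, the bonds that change, the level, the medium and the question, and it saw no number from the calculation. The reaction as drawn is `[CH2:9]=[S+:7][O-:1].C[C:5]#[C:6]C=O>>C[C:5]1=[C:6](C=O)[O:1][S:7][CH2:9]1`.

As drawn, from left to right, this step is a 1,3-dipolar cycloaddition of a sulfine (a thiocarbonyl oxide) to an alkyne.

Partner A is `[CH2:9]=[S+:7][O-:1]`, which bears O1, S7 and C9, and partner B is `C[C:5]#[C:6]C=O`, which bears C5 and C6.

Reading the drawing first: O1 and C9 are both bonded to S7, with a formal plus on S7 and a formal minus on O1. In partner B, C5 carries the methyl group, C6 carries the aldehyde group, and a triple bond joins the two. Two bonds form, C9-C5 and O1-C6, and that closes a five-membered ring of O1, S7, C9, C5 and C6. In the drawing C9-S7 drops to a single bond, and C5-C6 is a double bond on the product side. The product carries no formal charges.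

Now the forecast. The forecaster reasoned that C9 was the nucleophilic end of partner A and that O1 was the poorly nucleophilic one. It reasoned that the aldehyde group on C6 would draw electron density by conjugation and make C5 the electrophilic site. The forecaster expected C9 to reach for C5 and O1 to approach C6. It reasoned that charge would flow from C9 into partner B, so C9-C5 should be the further advanced of the two bonds and O1-C6 should trail. The forecaster expected O1-C6 to be the longer of the two forming bonds at the transition state.

For the barrier, the forecaster judged partner A a small, reactive dipole with little to lose in distortion. It reasoned that the aldehyde group would activate the alkyne and that the orbital match between the carbon end and partner B would be good. It thought that an alkyne would react somewhat less readily than an alkene and that the weak oxygen-sulfur linkage in the forming ring would count against the step. The forecaster guessed a figure for the barrier from these points. The forecaster concluded that the transition state would be early, since both forming bonds should still be long against their product values and the step should be strongly exothermic.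

On to the calculation, starting with the new carbon-carbon contact. The optimised structure has a C9-C5 distance of 2.06 Å at the transition state. The forecast of 2.20 Å for C9-C5 is 0.14 Å longer than the calculated value and counts as a hit.

The carbon-oxygen contact comes next, with an O1-C6 distance of 2.42 Å. The forecast of 2.55 Å for O1-C6 is 0.13 Å longer than the calculated value and counts as a hit.

For scale, the closed ring has a C9-C5 distance of 1.51 Å at the product end of the path and an O1-C6 distance of 1.36 Å.

Next, the bonding. The charges are IAO charges and the bond orders are of Wiberg's kind, in the IAO basis, at B3LYP-D3(BJ)/def2-SVP. Along the path the bonds change in one stage. The two new bonds carry a bond order of 0.42 for C9-C5 at the transition state and a bond order of 0.20 for O1-C6. C9-C5 has covered 41% of the way to its product bond order, and O1-C6 has covered 19% of the way to its product bond order. On average the two forming bonds stand at 30% of their change in bond order, with a synchronicity of 0.62 at the transition state. The blind forecast that the transition state would be early holds: this is an early transition state.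

Among the bonds already present in the reactants, the structure has a bond order of 1.34 for C9-S7 at the transition state, a bond order of 2.36 for C5-C6 and a bond order of 1.21 for S7-O1.

Energies now. The level is ωB97M-V/def2-TZVP//B3LYP-D3(BJ)/def2-SVP in the gas phase and the energies are given in electronic energy, unless something else is named; a barrier is counted from the separated molecules. On the orbital side, the gap from the HOMO of partner A to the LUMO of partner B at B3LYP-D3(BJ)/def2-SVP, 5.4 eV, is larger than the gap from the HOMO of partner B to the LUMO of partner A at B3LYP-D3(BJ)/def2-SVP, 5.1 eV. Reshaping the partners has its price: the electronic distortion energy of partner B at B3LYP-D3(BJ)/def2-SVP in the gas phase, 10.7 kcal/mol, is smaller than that of partner A, 12.6 kcal/mol. Against that stands an electronic interaction energy of -12.6 kcal/mol between the two distorted partners at the transition state at B3LYP-D3(BJ)/def2-SVP in the gas phase. The whole step comes with a reaction energy in electronic energy between the separate, relaxed molecules of the two sides at ωB97M-V/def2-TZVP//B3LYP-D3(BJ)/def2-SVP in the gas phase that comes to -52.2 kcal/mol.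

For the climb itself there are two figures. One is a barrier of 10.6 kcal/mol in electronic energy above the separated molecules at B3LYP-D3(BJ)/def2-SVP in the gas phase. The other is a barrier of 21.2 kcal/mol in electronic energy above the separated molecules at ωB97M-V/def2-TZVP//B3LYP-D3(BJ)/def2-SVP in the gas phase. The blind forecast of 16.0 kcal/mol for the barrier in electronic energy above the separated molecules at ωB97M-V/def2-TZVP//B3LYP-D3(BJ)/def2-SVP in the gas phase lies 5.2 kcal/mol under the calculated value.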